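Drawn out, the reaction is `[CH3:1][OH:3].COC(=O)C[N:9]=[CH2:8]>>[CH2:1]=[O:3].COC(=O)C[NH:9][CH3:8]`.

The step drawn here, read from left to right, is an uncatalysed transfer of two hydrogens from an alcohol to an imine.

The alcohol is methanol, `[CH3:1][OH:3]`: C1 carries three hydrogens, H1 among them, and O3 carries H3. In the imine, `[CH2:8]=[N:9]CC(=O)OC`, a double bond joins C8 to N9. C8 is a bare methylene end with two hydrogens and no other group. N9 has no hydrogen; it bears a methylene group, and that methylene carries the methyl ester group. H1 passes from C1 to C8: the H1-C1 bond breaks and the H1-C8 bond forms. H3 passes from O3 to N9: the O3-H3 bond breaks and the H3-N9 bond forms. C1-O3 rises to a double bond. C8-N9 drops to a single bond. The products are formaldehyde, `[CH2:1]=[O:3]`, and the amine `[CH3:8][NH:9]CC(=O)OC`, where N9 bears the former H3 and C8 is a methyl carbon.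

One level serves throughout, B3LYP-D3(BJ)/def2-SVP, and the energies are electronic; a barrier is counted from the separated molecules; nothing was optimised in a solvent model: the gas-phase geometries are kept, and the energy in such a model is computed on them as they are. This step has a barrier of 15.2 kcal/mol in the gas phase and one of 16.9 kcal/mol in a conductor-like polarizable continuum model of toluene; that makes a shift of +1.7 kcal/mol. Across the 167 steps counted in this class, the shift of the barrier has +0.8 kcal/mol as its median and +0.4 kcal/mol to +1.1 kcal/mol as the span of eight in ten; this step is one of the counted; it lies above that span. Should a further step of the class come up, the class's rule gives that step's barrier in the conductor-like model of toluene as the one in the gas phase plus 0.8 kcal/mol, plus or minus 0.4 kcal/mol, the span's greatest distance from the median; what the margin covers is the shift's spread among the counted steps, not a model's error. This step's barrier by the rule is 15.2 kcal/mol plus 0.8 kcal/mol, which is 16.0 kcal/mol; the calculation in the conductor-like model of toluene gives 16.9 kcal/mol; the gap, 0.9 kcal/mol, lies outside the margin; without the 0.8 kcal/mol of the rule the gap is 1.7 kcal/mol. This step's gas-phase barrier is better taken from ωB97M-V/def2-TZVP, which on the same geometries gives 27.5 kcal/mol.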